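Student: How do I work through this step when all I have is the drawing?

Tutor: Which single new bond turns this open chain into a ring, and how far along is it at the saddle point? Start from the drawing: `COc1ccc([C:2]#[N+:6][N-:5][C:1](OC)=[CH2:9])cc1>>COc1ccc([C:2]2=[N:6][N:5]=[C:1](OC)[CH2:9]2)cc1`. As drawn, from left to right, this step is a 1,5-electrocyclisation of an N-vinyl nitrile imine. Now read the left side atom by atom. C2 carries a benzene ring with a methoxy group and is drawn triple to N6, which bears a formal plus charge. Next comes N5, with a formal minus charge, bonded to C1. C1 carries a methoxy group of its own and is drawn double to C9, a methylene end. The product on the right has a new five-membered ring.

So what has to change? C2-C9 forms, and no bond breaks. N5-C1 rises to a double bond, and C1-C9 drops to a single bond. C2-N6 is drawn triple on the left and double on the right, while N5-N6 is drawn single on both sides. That leaves open questions. Does the new bond arrive in step with the other changes, or apart from them? Do the two carbons that meet change their charges on the way?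

Before we answer, a word on terms: the charges are IAO charges and the bond orders are of Wiberg's kind, in the IAO basis, at B3LYP-D3(BJ)/def2-SVP. The optimised saddle point has a single imaginary frequency of 355i cm-1. Between the closing carbons it shows a C2-C9 distance of 2.48 Å at the transition state, and the finished ring has a C2-C9 distance of 1.51 Å at the product end of the path. The new bond stands at a bond order of 0.29 for C2-C9 at the transition state, and C2-C9 has covered 23% of the way to its product bond order.

What about the bonds along the chain? The same structure holds a bond order of 1.49 for C1-C9 and a bond order of 1.26 for N5-C1. Nearer the aryl end, it holds a bond order of 1.99 for C2-N6 and a bond order of 1.35 for N5-N6.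

Where does that put the structure between the two ends, and how do the bonds move along the path? The saddle point is early, and along the path the bonds change in one stage.

Now the charges on the closing carbons. The calculation places a charge of 0.00 e on C2 at the reactant end of the path beside a charge of 0.04 e on C2 at the transition state. For the methylene carbon, the pair is a charge of -0.44 e on C9 at the reactant end of the path and a charge of -0.43 e on C9 at the transition state.

How high is the climb, and where does the path end? For the energies, the level is ωB97M-V/def2-TZVP//B3LYP-D3(BJ)/def2-SVP in the gas phase, the energies are given in free energy (low modes after Grimme, 1 M) and a barrier is counted from the minimum at the reactant end of the path, unless something else is named. The climb comes out as a barrier of 10.7 kcal/mol at ωB97M-V/def2-TZVP//B3LYP-D3(BJ)/def2-SVP in the gas phase, in free energy (low modes after Grimme, 1 M), above the minimum at the reactant end of the path. This step ends with a -52.8 kcal/mol reaction energy at ωB97M-V/def2-TZVP//B3LYP-D3(BJ)/def2-SVP in the gas phase, in free energy (low modes after Grimme, 1 M), between the minima at the two ends of the path.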